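In `COC[CH2:5][CH2:1][S@:6](C)=[O:2]>>COC[CH:5]=[CH2:1].C[S:6][OH:2]`, the bond to be made is H5-O2, and the bonds to be broken are H5-C5 and C1-S6. The step drawn here, read from left to right, is a sulfoxide syn elimination.

The reactant `COC[CH2:5][CH2:1][S@:6](C)=[O:2]` is an open chain with a methyl sulfoxide at one end and a methyl ether at the other: from S6 it runs through C1 and C5 to a further methylene group, then to the ether oxygen and its methyl group. S6 carries three drawn substituents, namely a methyl group, O2 and C1, and the structure marks it as a stereocentre. O2 is the sulfoxide oxygen, drawn with a double bond to S6 and bearing no hydrogen. C1 is a methylene carbon bonded to S6 and C5. C5 is also a methylene carbon; it bears H5, a second hydrogen, C1 and the methoxymethyl group. No atom carries a formal charge as drawn. H5 passes from C5 to O2, and the step yields two molecules. In `[CH2:1]=[CH:5]COC`, an allyl methyl ether, C5-C1 rises to a double bond; C1 is now a terminal methylene carbon, and C5 bears one hydrogen and the methoxymethyl group. In `C[S:6][OH:2]`, methanesulfenic acid, S6 bears its methyl group and O2, drawn with a single bond between them, and O2 bears the former H5. The methyl group on S6 and the methoxymethyl group take part in none of the bond changes.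

The geometries come from B3LYP-D3(BJ)/def2-SVP; the barriers, electronic energies in the gas phase, count from the reactant at its lowest located minimum. At B3LYP-D3(BJ)/def2-SVP this step's barrier is 25.5 kcal/mol, at B3LYP-D3(BJ)/def2-TZVP 32.5 kcal/mol: a move by +7.0 kcal/mol. For that change the class's median is +6.5 kcal/mol over 62 steps computed alike; eight of ten lie between +5.8 kcal/mol and +7.3 kcal/mol; this step lies inside that span. Add the class's median to a barrier at B3LYP-D3(BJ)/def2-SVP: in eight of ten or more of these steps the sum lay within 0.8 kcal/mol of the barrier at B3LYP-D3(BJ)/def2-TZVP; on a next step of the class allow for as much. For this step the sum is 32.0 kcal/mol and the barrier at B3LYP-D3(BJ)/def2-TZVP 32.5 kcal/mol: 0.5 kcal/mol apart, within the allowance; with nothing added the two barriers lie 7.0 kcal/mol apart; this step is one of the 62 steps counted.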